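`C[S:7]C(F)(F)F.Fc1cc(F)cc([C:8](=[O:9])[O:2][OH:1])c1`

Sulfur S7 on the left of `C[S:7]C(F)(F)F.Fc1cc(F)cc([C:8](=[O:9])[O:2][OH:1])c1>>C[S@:7](C(F)(F)F)=[O:1].Fc1cc(F)cc([C:8]([OH:9])=[O:2])c1` bears a methyl group and a trifluoromethyl group, each through a single bond to carbon, and the three fluorine atoms stand on the carbon next to S7. In the second molecule, C8 bears the doubly bonded O9 and the singly bonded O2, while O2 is joined to O1, and O1 carries H1. The third group on C8 is a six-membered benzene ring with fluorine atoms at both meta positions. As drawn, from left to right, this step is an oxidation of a sulfide or thiophene at sulfur by a peracid.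

The reacting sulfur holds no oxygen on the left side of the reaction, and O1 is the outer oxygen of the peroxy chain. The S7-O1 bond forms, joining these two atoms. The O1-O2 bond breaks, which separates O1 from the rest of the peracid. The O1-H1 bond breaks as well, and the H1-O9 bond forms on the oxygen that is doubly bonded to C8 in the peracid. Within the carboxyl unit, O2-C8 rises to a double bond and C8-O9 drops to a single bond. New in the products are the sulfur-oxygen bond of a sulfoxide, in which S7 bears O1 beside its methyl and trifluoromethyl groups and is drawn with a defined configuration, and a carboxylic acid, in which C8 bears O2 as its carbonyl oxygen and O9 as a hydroxyl oxygen carrying the former H1.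

Counted from the separated molecules: electronic energies, gas phase, geometries from B3LYP-D3(BJ)/def2-SVP throughout. This step's barrier reads 23.6 kcal/mol at M06-2X/def2-TZVP and 20.4 kcal/mol at ωB97M-V/def2-TZVP, a move by -3.2 kcal/mol. Of its class 68 steps are computed alike: for them that move has a median of -3.1 kcal/mol, and eight of ten lie between -3.6 kcal/mol and -2.9 kcal/mol: this step lies inside that span. Add the class's median to a barrier at M06-2X/def2-TZVP: in eight of ten or more of these steps the sum lay within 0.5 kcal/mol of the barrier at ωB97M-V/def2-TZVP; on a next step of the class allow for as much. For this step too the sum came within the allowance: 20.5 kcal/mol, 0.1 kcal/mol from its barrier at ωB97M-V/def2-TZVP; without the median added the miss is 3.2 kcal/mol; this step is itself among the 68 steps counted.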